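Two bonds have to break in `C[C@H:3]1[CH:9]=[C:2](Cl)[CH2:1][N:8]=[N:5]1>>C/[CH:3]=[CH:9]/[C:2](Cl)=[CH2:1].[N:8]#[N:5]`: C3-N5 and C1-N8, the two links that hold the nitrogen pair in the six-membered ring. No new pair of atoms is joined, and every other change is one of bond order. The ring carries the methyl group on C3 and the chlorine on C2. C3-C9 rises to a double bond, and so does C2-C1. C9-C2, the double bond of the ring, drops to a single bond. N8-N5 rises to a triple bond and leaves as dinitrogen, and the carbon chain remains as the diene `C=C(Cl)/C=C/C`.

The step drawn here, read from left to right, is a retro-Diels-Alder loss of dinitrogen from a 3,6-dihydropyridazine to a diene.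

The saddle point of this step and the minima on both sides were optimised at B3LYP-D3(BJ)/def2-SVP, and each further level is a single point on those structures. Two questions stand open. How high is the barrier at the level of the optimisation, and what reaction energy goes with it? How far does each number differ at the other levels?

Barriers are counted from the reactant at its lowest located minimum; unless something else is named they are given in electronic energy, in the gas phase, at B3LYP-D3(BJ)/def2-SVP. Starting from the ring, the step meets an 8.8 kcal/mol barrier in electronic energy above the reactant at its lowest located minimum at B3LYP-D3(BJ)/def2-SVP in the gas phase. Between the two sides of the equation stands a reaction energy of -33.6 kcal/mol in electronic energy between the separate, relaxed molecules of the two sides at B3LYP-D3(BJ)/def2-SVP in the gas phase.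

The basis set is the next thing to vary. The first further level retains the functional of the optimisation and replaces its basis set. Here the step has a 7.2 kcal/mol barrier in electronic energy above the reactant at its lowest located minimum at B3LYP-D3(BJ)/def2-TZVP//B3LYP-D3(BJ)/def2-SVP in the gas phase. For the two sides the calculation returns a reaction energy of -39.1 kcal/mol in electronic energy between the separate, relaxed molecules of the two sides at B3LYP-D3(BJ)/def2-TZVP//B3LYP-D3(BJ)/def2-SVP in the gas phase. In electronic energy in the gas phase, the change from B3LYP-D3(BJ)/def2-SVP to B3LYP-D3(BJ)/def2-TZVP//B3LYP-D3(BJ)/def2-SVP lowers the barrier, counted from the reactant at its lowest located minimum, by 1.6 kcal/mol.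

The next level retains the basis set of the optimisation and replaces its functional. The step now shows a 14.2 kcal/mol barrier in electronic energy above the reactant at its lowest located minimum at ωB97X-D/def2-SVP//B3LYP-D3(BJ)/def2-SVP in the gas phase. The two sides are separated by a reaction energy of -31.0 kcal/mol in electronic energy between the separate, relaxed molecules of the two sides at ωB97X-D/def2-SVP//B3LYP-D3(BJ)/def2-SVP in the gas phase. In electronic energy in the gas phase, the change from B3LYP-D3(BJ)/def2-SVP to ωB97X-D/def2-SVP//B3LYP-D3(BJ)/def2-SVP raises the barrier, counted from the reactant at its lowest located minimum, by 5.4 kcal/mol.

The remaining level replaces functional and basis set at once. Here the step has an 11.4 kcal/mol barrier in electronic energy above the reactant at its lowest located minimum at M06-2X/6-31G(d)//B3LYP-D3(BJ)/def2-SVP in the gas phase. The two sides stand apart by a reaction energy of -32.8 kcal/mol in electronic energy between the separate, relaxed molecules of the two sides at M06-2X/6-31G(d)//B3LYP-D3(BJ)/def2-SVP in the gas phase. In electronic energy in the gas phase, the change from B3LYP-D3(BJ)/def2-SVP to M06-2X/6-31G(d)//B3LYP-D3(BJ)/def2-SVP raises the barrier, counted from the reactant at its lowest located minimum, by 2.6 kcal/mol.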